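In `[CH:2]#[N+:6][O-:8].COc1ccc(C[C:9]#[CH:3])cc1>>COc1ccc(C[c:9]2[cH:2][n:6][o:8][cH:3]2)cc1` you have to make two new bonds, C2-C9 and O8-C3, while C2-N6 drops to a double bond and C9-C3 drops to a double bond. The step drawn here, read from left to right, is a 1,3-dipolar cycloaddition of a nitrile oxide to an alkyne.

So what are you looking at on the left? The nitrile oxide is a chain of three heavy atoms: C2, N6 and O8. C2 bears one hydrogen and a triple bond to N6. N6 carries the formal positive charge, and O8 carries the formal negative charge and has no other partner. What about the alkyne? It is a terminal alkyne, and you should keep its two ends apart. C3 is the end carbon and bears one hydrogen. C9 is the inner carbon and bears a methylene group. That methylene group leads to a benzene ring, a six-membered ring with a methoxy group on the carbon opposite the methylene group. None of these atoms carries a label, and their bonds are drawn alike on both sides.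

Which end meets which? C2 of the nitrile oxide meets C9, the substituted carbon of the alkyne, and O8 meets C3, the carbon with the hydrogen.

What do you get on the right? You get a new five-membered ring made of C2, N6, O8, C3 and C9, with the formal charges gone. C2 and C3 each keep their one hydrogen, and C9, which stands between them in the ring, bears the methylene group.

On geometries from B3LYP-D3(BJ)/def2-SVP throughout: electronic energies in the gas phase, with barriers from the separated molecules. This step's barrier is 17.0 kcal/mol at B3LYP/def2-SVP and 11.3 kcal/mol at B3LYP-D3(BJ)/def2-SVP: it moves by -5.7 kcal/mol. Of its class 118 steps are computed alike: for them that move has a median of -6.8 kcal/mol, and eight of ten lie between -8.5 kcal/mol and -5.2 kcal/mol: this step lies inside that span. For a next step of this class computed alike: add the class's median to the barrier at B3LYP/def2-SVP and allow for 1.7 kcal/mol: in eight of ten or more of these steps the sum lay that near the barrier at B3LYP-D3(BJ)/def2-SVP. This step's own sum, 10.2 kcal/mol, misses its barrier at B3LYP-D3(BJ)/def2-SVP by 1.1 kcal/mol: within the allowance; with nothing added the two barriers lie 5.7 kcal/mol apart; this step is one of the 118 steps counted.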